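A: If I take `COC(=O)C[N-:5]/[N+:7](C)=[N:4]/C.C[C:2]#[CH:9]>>COC(=O)C[N:5]1[N:7](C)[N:4](C)[CH:9]=[C:2]1C` and treat it at different levels of theory, how far does the barrier differ from level to level?

B: Two bonds have to be made, N4-C9 and N5-C2, and no bond breaks outright. Read the structures with those two in mind. N5 carries the negative formal charge and the side chain with the ester group, N7 carries the positive formal charge and a methyl group, and N4 carries a methyl group. C2 bears the methyl group of the alkyne, and C9 bears its hydrogen. As N4-C9 and N5-C2 form, N4-N7 drops to a single bond, and the triple bond C9-C2 becomes a double bond. In the drawn product, N5, N7, N4, C9 and C2 make up a ring of five atoms.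

As drawn, from left to right, this step is a 1,3-dipolar cycloaddition of an azimine to an alkyne. At the saddle point the reacting atoms form a ring of five atoms. That saddle point and the minima on both sides were optimised at B3LYP-D3(BJ)/def2-SVP, and every other level here is a single point on those geometries.

So what does a change of level do to the barrier? Which way does each change go, and by how much? The setting, unless another is named: electronic energy, B3LYP-D3(BJ)/def2-SVP, the gas phase, with a barrier measured from the separated molecules.

Take B3LYP/def2-SVP to begin with, as it shares its basis set with the geometry's own level. In electronic energy in the gas phase, the change from B3LYP-D3(BJ)/def2-SVP to B3LYP/def2-SVP//B3LYP-D3(BJ)/def2-SVP raises the barrier, counted from the separated molecules, by 7.2 kcal/mol. Then comes PBE0-D3(BJ)/def2-TZVP, a level with another functional and another basis set. In electronic energy in the gas phase, the change from B3LYP-D3(BJ)/def2-SVP to PBE0-D3(BJ)/def2-TZVP//B3LYP-D3(BJ)/def2-SVP raises the barrier, counted from the separated molecules, by 2.3 kcal/mol.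

For the barriers themselves, with the saddle point and the minima on both sides kept as optimised at B3LYP-D3(BJ)/def2-SVP, the barrier in electronic energy above the separated molecules in the gas phase comes to 22.9 kcal/mol at B3LYP-D3(BJ)/def2-SVP, 30.1 kcal/mol at B3LYP/def2-SVP and 25.2 kcal/mol at PBE0-D3(BJ)/def2-TZVP.

Now the two ends of the step, with the levels in that order. The calculation puts the products at a -53.6 kcal/mol reaction energy between the separate, relaxed molecules of the two sides, in electronic energy at B3LYP-D3(BJ)/def2-SVP in the gas phase. Next comes a -45.4 kcal/mol reaction energy between the separate, relaxed molecules of the two sides, in electronic energy at B3LYP/def2-SVP//B3LYP-D3(BJ)/def2-SVP in the gas phase. The third entry is a -53.2 kcal/mol reaction energy between the separate, relaxed molecules of the two sides, in electronic energy at PBE0-D3(BJ)/def2-TZVP//B3LYP-D3(BJ)/def2-SVP in the gas phase.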